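`[CH3:5][OH:1].C[C:6](c1c(F)c(F)c(F)c(F)c1F)=[O:9]>>[CH2:5]=[O:1].C[C@H:6](c1c(F)c(F)c(F)c(F)c1F)[OH:9]`

`[CH3:5][OH:1].COC(=O)c1ccc([C:6](C)=[O:9])cc1>>[CH2:5]=[O:1].COC(=O)c1ccc([C@H:6](C)[OH:9])cc1`

As drawn, from left to right, either reaction is an uncatalysed transfer of two hydrogens from an alcohol to a carbonyl group.

Both members start from the same alcohol and the same kind of carbonyl group. The alcohol is methanol, `[CH3:5][OH:1]`: carbon C5 is joined to oxygen O1, H1 sits on that oxygen, and H5 is one of the hydrogens on the carbon. The partner in each member is an aryl methyl ketone, in which C6 carries a methyl group and a ring and is double-bonded to O9.

The bond changes are the same in both members. H5 moves from C5 to C6: H5-C5 breaks and H5-C6 forms. H1 moves from O1 to O9: O1-H1 breaks and H1-O9 forms. C5-O1 rises to a double bond, and C6-O9 drops to a single bond.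

The one thing changed is the ring on C6, so the varied group sits directly on an atom that gains a bond. In the pentafluorophenyl member, every ring carbon other than the one bound to C6 carries a fluorine. In the 4-(methoxycarbonyl)phenyl member, the ring carries a methyl ester group on the carbon straight across from the one bound to C6, and hydrogens on the remaining ring carbons.

The products are formaldehyde, `[CH2:5]=[O:1]`, and a secondary alcohol: `C[C@@H:6]([OH:9])c1c(F)c(F)c(F)c(F)c1F` from the pentafluorophenyl member and `COC(=O)c1ccc([C@H:6](C)[OH:9])cc1` from the 4-(methoxycarbonyl)phenyl member. In each alcohol, C6 bears the methyl group, the ring, the former H5 and O9.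

The two barriers have the same kind of zero: the separated molecules; the level B3LYP-D3(BJ)/def2-SVP and the gas phase apply to every barrier here; two barriers that lie 1.0 kcal/mol or less apart count as too close to call; the geometries come from B3LYP-D3(BJ)/def2-SVP for both kinds of energy, the harmonic frequencies from the same level; 298.15 K and 1 atm, ideal gas, are the conditions of the free energies; two freely moving molecules have become one body at the saddle point, which trades translation and rotation for vibration, and the free energy counts this trade where the electronic energy does not.

For the pentafluorophenyl member the barrier in electronic energy is 23.5 kcal/mol, for the 4-(methoxycarbonyl)phenyl member it is 25.0 kcal/mol; the pentafluorophenyl member's is the lower by 1.5 kcal/mol.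

The pentafluorophenyl member's barrier stands at 32.8 kcal/mol and the 4-(methoxycarbonyl)phenyl member's at 33.7 kcal/mol in free energy; with 0.9 kcal/mol between the two, the barriers are too close to call.

Between electronic energy and free energy the two barriers move by +9.3 kcal/mol (the pentafluorophenyl member) and +8.7 kcal/mol (the 4-(methoxycarbonyl)phenyl member): the gap (the 4-(methoxycarbonyl)phenyl member's barrier less the pentafluorophenyl member's) goes from +1.5 kcal/mol to +0.9 kcal/mol and so moves by 0.6 kcal/mol.

Across 250 counted pairs of 226 reactions in this class, by size, the median move is 9.8 kcal/mol for a barrier and 0.5 kcal/mol for a gap, and eight gaps of ten move by 0.9 kcal/mol or less; counted over the 136 pairs whose gap is called in electronic energy: the same order in free energy in 110, the other order in none, too close to call in 26; the count takes in this pair too.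

With a further pair of the class in view, the gap in electronic energy stands for the gap in free energy, give or take 0.9 kcal/mol in eight cases of ten; a barrier by itself moves by 9.8 kcal/mol in the median, at least twice as far as a gap (0.5 kcal/mol); what is counted is what the change of the kind of energy does to a pair's gap, not the error of the harmonic treatment.

This pair's own move of the gap, 0.6 kcal/mol, lies within the 0.9 kcal/mol that covers eight cases of ten; and the order that is called in electronic energy cannot be called in free energy.

How often such an estimate holds was counted on some computed cases of the class; for further cases it may hold less often.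

With the geometries unchanged, a better level, ωB97M-V/def2-TZVP, gives electronic barriers of 32.2 kcal/mol for the pentafluorophenyl member and 33.6 kcal/mol for the 4-(methoxycarbonyl)phenyl member.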